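In `C[C:4](C)=[N+:3](C(F)F)[BH3-:9]>>C[CH:4](C)[N:3](C(F)F)[BH2:9]`, the bond H9-C4 has to form and the bond B9-H9 has to break. The step drawn here, read from left to right, is a hydride shift from boron to carbon in the Lewis adduct of a borane and an imine. The step starts from the Lewis adduct of the borane and the imine, and the B-N bond stays; the saddle point and the path are computed here for that adduct alone, in the gas phase. The reactant is neutral overall and carries two formal charges, the positive one on N3 and the negative one on B9. C4 bears two methyl groups and is joined to N3 by a double bond. Besides C4, N3 is bonded to a difluoromethyl group and to B9. B9 carries three hydrogens, and H9 is the one transferred to C4. The C4-N3 bond drops to a single bond. New in the product is the former H9 on C4, which now bears two methyl groups, the former H9 and N3. B9 keeps two hydrogens, and neither B9 nor N3 has a formal charge. The geometries come from B3LYP-D3(BJ)/def2-SVP; the barriers, electronic energies in the gas phase, count from the reactant at its lowest located minimum. The barrier of this step: 22.6 kcal/mol at B3LYP-D3(BJ)/def2-SVP; 21.9 kcal/mol at ωB97M-V/def2-TZVP; the move, -0.7 kcal/mol. In its class 108 steps are computed alike, median move -0.6 kcal/mol; between -1.8 kcal/mol and +0.3 kcal/mol fall eight of ten moves: this step lies inside that span. The class's median move, -0.6 kcal/mol, is smaller than the allowance, so it is the allowance that counts; what carries over to a next step computed alike is the barrier at B3LYP-D3(BJ)/def2-SVP plus the class's median, with an allowance of 1.2 kcal/mol, as an estimate of the barrier at ωB97M-V/def2-TZVP: no fewer than eight of ten counted steps lay within the allowance. The bare distance between this step's two barriers is 0.7 kcal/mol; the class's median added gives a sum of 22.0 kcal/mol, 0.1 kcal/mol away: within the allowance. This step is one of the 108 steps counted.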